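In `C/[N+:1]([CH2-:7])=[CH:4]/C.CC[C:5]#[C:9]C>>CC[C:5]1=[C:9](C)[C@@H:4](C)[N:1](C)[CH2:7]1` two bonds have to be made, C4-C9 and C7-C5, and the bonds to give up are one of the two in C4-N1 and one of the three in C9-C5. As drawn, from left to right, this step is a 1,3-dipolar cycloaddition of an azomethine ylide to an alkyne. The ylide `[CH2-:7]/[N+:1](C)=[CH:4]\C` carries a formal plus charge on N1 and a formal minus charge on its methylene end, C7. N1 also bears a methyl group, and C4, double-bonded to N1, bears a methyl group and a hydrogen. The alkyne `C[C:9]#[C:5]CC` has an ethyl group on C5 and a methyl group on C9. In the product `CC[C:5]1=[C:9](C)[C@@H:4](C)[N:1](C)[CH2:7]1`, C4-N1 is a single bond and C9-C5 is a double bond, now inside a five-membered ring of N1, C4, C9, C5 and C7. Both formal charges are gone there: N1 is a neutral nitrogen with three carbon neighbours, and C7 is a ring methylene. C4, bonded to N1, C9, its methyl group and its hydrogen, is a stereocentre, drawn as one configuration. Each barrier stands above the separated molecules; the barriers told here are electronic energies, all at B3LYP-D3(BJ)/def2-SVP; a solvent model enters by single points alone, on the geometries optimised in the gas phase. For this step a barrier of 2.1 kcal/mol in the gas phase stands beside one of 3.6 kcal/mol in a conductor-like polarizable continuum model of toluene: the change of medium shifts the barrier by +1.5 kcal/mol. In the class as counted, 142 steps, eight of ten shifts lie from +1.0 kcal/mol to +1.7 kcal/mol, around a median of +1.4 kcal/mol; this step, itself counted, lies within that span. For a further step that belongs to this class, add 1.4 kcal/mol to its barrier in the gas phase to estimate the one in the conductor-like model of toluene, in most cases within 0.4 kcal/mol, the span's greatest distance from the median; what the margin covers is the shift's spread among the counted steps, not a model's error. For the step at hand, 2.1 kcal/mol plus 1.4 kcal/mol gives 3.5 kcal/mol, while the conductor-like model of toluene gives 3.6 kcal/mol, a distance of 0.1 kcal/mol, inside the margin; with nothing added the gap would be 1.5 kcal/mol.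

How often such an estimate holds was counted on some computed cases of the class; for further cases it may hold less often.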